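Which bonds have to be made and broken in `C[C:1]#[N+:6][CH2-:4].C[N:8](C)/[CH:9]=[CH:5]/C=O>>C[C:1]1=[N:6][CH2:4][C@@H:5](C=O)[C@@H:9]1[N:8](C)C`? Two have to be made: C1-C9 and C4-C5. None has to break outright, though C9-C5 drops to a single bond.

Who are the partners? On the left you have `[CH2-:4][N+:6]#[C:1]C`, a nitrile ylide, and its reacting stretch is three atoms long: C1, N6 and C4. C1 carries a methyl group and is triply bonded to N6. N6 bears the formal positive charge, and C4 is a methylene end with the formal negative charge. The other partner is `C[N:8](C)/[CH:9]=[CH:5]/C=O`. Its carbon-carbon double bond runs between C9 and C5; C9 carries the dimethylamino group, whose nitrogen is N8, and C5 carries the aldehyde group. Each of these two carbons also bears one hydrogen.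

Which atom goes to which carbon? You can read that off the product, `C[C:1]1=[N:6][CH2:4][C@@H:5](C=O)[C@@H:9]1[N:8](C)C`. C4 is joined to C5, and C1 is joined to C9. Now walk around the new ring and count: C1, N6, C4, C5, C9, and back to C1. That makes five ring atoms. C1 and N6 are doubly bonded in this ring, and C1 still carries its methyl group. C4 is now a ring methylene, and the product is drawn with no formal charges at all.

What happens to the groups on the other partner? They stay outside the ring. The aldehyde group is still on C5, and its carbon-oxygen double bond is drawn unchanged. The dimethylamino group is still on C9, so N8 keeps both of its methyl groups. C5 and C9 are both drawn as stereocentres in the product. Both new bonds belong to the same step, and in the transition state of that step the aldehyde's carbonyl group is s-cis to the reacting C9-C5 double bond.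

Each number in a solvent rests on single points at the gas-phase geometries, in electronic energy at B3LYP-D3(BJ)/def2-SVP, and is set against the gas phase; the barrier is counted from the complex of the two partners; up to 0.5 kcal/mol counts as about the same. For this step the calculation gives a barrier of 11.1 kcal/mol in the gas phase. Acetonitrile lowers the barrier by 0.9 kcal/mol in the conductor-like model and leaves it unchanged to the tenth of a kcal/mol in SMD: the second counts as about the same as in the gas phase. Toluene lowers the barrier by 0.4 kcal/mol in the conductor-like model and raises it by 0.4 kcal/mol in SMD: both count as about the same as in the gas phase. Acetonitrile and toluene leave the barrier about where the other does, 0.5 kcal/mol apart, both in the conductor-like model. The charges are IAO charges. The labelled atoms are C1, N6 and C4 of the ylide stretch, C9 and C5 of the carbon-carbon double bond, and N8 of the dimethylamino group; C1-C9 and C4-C5 form, and C9-C5 drops to a single bond. The labelled atoms bear about as much charge, whatever its sign, at the transition state as at the reactant end of the path. Take 100 steps computed alike whose labelled atoms bear about as much charge, signs aside, at the transition state: acetonitrile in the conductor-like model lowers the barrier in 54 of them, leaves it about the same in 33 and raises it in 13; this step is among the 54 with the lower barrier; in SMD acetonitrile leaves this step's barrier about the same.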